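Bonds to make and break, read off `C[N+:3](C)([O-:1])[CH2:2][C:6]#[C:7]C1CCCC1>>C[N:3](C)[O:1][C:7](C1CCCC1)=[C:6]=[CH2:2]`: C7-O1 forms and C2-N3 breaks. The step drawn here, read from left to right, is a [2,3] shift of propargylamine N-oxides to O-allenyl hydroxylamines. In the reactant, N3 is a tetravalent centre with a formal plus charge, and its four partners are two methyl groups, O1 with a formal minus charge, and the methylene carbon C2. C2 is bonded to C6, and C6 is joined to C7 by a triple bond. C7 is the alkyne end that bears the cyclopentyl group, a five-membered carbon ring attached through one of its ring carbons. In the product, neither nitrogen nor oxygen has a formal charge. O1 is bonded to N3 and C7, and the three partners of N3 are O1 and the two methyl groups. C7 carries O1 and the cyclopentyl group, and C7-C6 is a double bond in place of the triple bond. C6-C2 rises to a double bond, which gives C6 two double bonds as the centre of an allene unit. C2 ends as a terminal methylene carbon. The structures are the gas-phase ones throughout, and a solvent model is laid on them in single-point calculations; a barrier is counted from the reactant at its lowest located minimum; the barriers told here are electronic energies, all at B3LYP-D3(BJ)/def2-SVP. This step's barrier stands at 17.7 kcal/mol in a conductor-like polarizable continuum model of acetonitrile and at 15.9 kcal/mol in the SMD (solvation model based on density) continuum model of acetonitrile, and the shift is -1.8 kcal/mol. Across the 36 steps counted in this class, the shift of the barrier has -1.1 kcal/mol as its median and -1.7 kcal/mol to -0.8 kcal/mol as the span of eight in ten; this step is one of the counted; it lies below that span. When a further step of the class is taken up, its barrier in the conductor-like model of acetonitrile less 1.1 kcal/mol stands for the one in the SMD model of acetonitrile, the margin being 0.6 kcal/mol (so far does the span reach from its median); what the margin covers is the shift's spread among the counted steps, not a model's error; more than half of the median shift is margin here (0.6 kcal/mol of 1.1 kcal/mol): the direction carries to a further step, the size much less so. With this step's own numbers the rule reads 17.7 kcal/mol less 1.1 kcal/mol, or 16.6 kcal/mol, while the SMD model of acetonitrile gives 15.9 kcal/mol, and that leaves 0.7 kcal/mol, outside the margin; without the 1.1 kcal/mol of the rule the gap is 1.8 kcal/mol. On the same geometries the more reliable ωB97M-V/def2-TZVP puts this step's gas-phase barrier 9.4 kcal/mol higher than B3LYP-D3(BJ)/def2-SVP does.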